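In `N#CC[C@H:3]1[CH2:8][C:5](c2ccccc2)=[N:6]1>>N#CC/[CH:3]=[N:6]/[C:5](c1ccccc1)=[CH2:8]` the bond that has to be broken is C8-C3. No bond has to be made between atoms that start apart, and all the changes lie among the four atoms C3, C8, C5 and N6. As drawn, from left to right, this step is a four-electron ring opening of a 1-azetine.

The reactant is a four-membered ring of exactly these atoms, with a double bond between C5 and N6. N6 bears no hydrogen and no substituent, and its two neighbours are C3 and C5. C3 is a ring carbon with one hydrogen and a cyanomethyl group, and it is the stereocentre of the drawn reactant. C8 is a ring methylene placed between C3 and C5. C5 bears a phenyl group and no hydrogen. The cyano group stands one carbon away from C3 and keeps its triple bond on both sides of the arrow, and the phenyl group stays on C5.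

The C8-C3 bond breaks. C8-C5 rises to a double bond, N6-C3 rises to a double bond, and C5-N6 drops to a single bond. What is new in the product is an open chain with N6 between two double bonds. C8 is now a terminal methylene, and C3 bears one hydrogen and the cyanomethyl group and is no stereocentre. The drawn geometry places the cyanomethyl group and C5 on opposite sides of the N6-C3 double bond.

Both barriers count from the reactant at its lowest located minimum, at B3LYP-D3(BJ)/def2-SVP in the gas phase, with geometries and harmonic frequencies of that level; in this class one molecule passes through the saddle point. Added here is the change in zero-point energy, the energy that a molecule's vibrations keep even at absolute zero. The barrier goes from 34.2 kcal/mol in electronic energy to 32.1 kcal/mol with zero-point energy: by -2.1 kcal/mol. Four in five of 329 counted reactions of the class show a correction from -2.1 kcal/mol to -1.5 kcal/mol, median -1.8 kcal/mol. Among these reactions a correction of -1.8 kcal/mol brought the electronic barrier to the one with zero-point energy, within a margin of 0.3 kcal/mol, in at least four cases in five. Here: 34.2 kcal/mol less 1.8 kcal/mol leaves 32.4 kcal/mol, against 32.1 kcal/mol computed: 0.3 kcal/mol apart, inside the margin.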